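`CC(C)[C:3]#[N+:7][O-:9].FC(F)(F)[C:2]#[CH:6]`

As drawn, the isopropyl group stands on C3 of the nitrile oxide `CC(C)C#[N+][O-]`, and the terminal alkyne `[CH:6]#[C:2]C(F)(F)F` carries a trifluoromethyl group on C2 and hydrogen on C6. The whole step is `CC(C)[C:3]#[N+:7][O-:9].FC(F)(F)[C:2]#[CH:6]>>CC(C)[c:3]1[n:7][o:9][cH:6][c:2]1C(F)(F)F`. In the nitrile oxide, C3 and N7 are joined by a triple bond, N7 carries a formal positive charge and O9 a formal negative one. C2 and C6 are likewise triply bonded. C3-C2 and O9-C6 form, and the product `CC(C)[c:3]1[n:7][o:9][cH:6][c:2]1C(F)(F)F` holds a ring of five atoms running C3, N7, O9, C6, C2.

The second member keeps the nitrile oxide and takes the alkyne `[CH:6]#[C:2]c1cccnc1`, which leads to `CC(C)[c:3]1[n:7][o:9][cH:6][c:2]1-c1cccnc1`. The one change is the group on C2. In the trifluoromethyl member, a carbon bearing three fluorines is bound to C2. In the 3-pyridyl member, a ring carbon is bound to C2, with one ring atom between that carbon and the ring nitrogen. C2 is itself an atom at which a new bond forms, and its partner C3 carries the isopropyl group.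

The forecaster reasoned that a nitrile oxide would become more reactive toward an alkyne as the alkyne became more electron-poor. The forecaster argued that the trifluoromethyl group would drain the alkyne of electron density and lower its accepting orbital. C3 should then bond to C2 at a smaller energetic cost. The 3-pyridyl group was expected to withdraw only mildly. Its conjugation with the triple bond would be partly given up as the alkyne bends, and that loss should add to the barrier. The forecaster concluded that the trifluoromethyl member would have the lower barrier, and it judged how wide the gap would be.

The level is ωB97M-V/def2-TZVP//B3LYP-D3(BJ)/def2-SVP in the gas phase, the energies are given in electronic energy and a barrier is counted from the separated molecules, unless something else is named. The blind forecast that the trifluoromethyl member would have the lower barrier holds: the barrier in electronic energy above the separated molecules at ωB97M-V/def2-TZVP//B3LYP-D3(BJ)/def2-SVP in the gas phase for the trifluoromethyl member, 9.5 kcal/mol, is lower than that for the 3-pyridyl member, 14.0 kcal/mol. As to the size of the difference, the blind forecast of 2.5 kcal/mol for the gap by which the trifluoromethyl member would lie below the other, both barriers taken in electronic energy above the separated molecules at ωB97M-V/def2-TZVP//B3LYP-D3(BJ)/def2-SVP in the gas phase, came out 2.0 kcal/mol too small, which counts as a hit. In the calculation, the barrier in electronic energy above the separated molecules at ωB97M-V/def2-TZVP//B3LYP-D3(BJ)/def2-SVP in the gas phase of the 3-pyridyl member lies 4.5 kcal/mol above that of the trifluoromethyl member.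

The next question concerns the transition state of each member. By bond order is meant the Wiberg bond order in the IAO basis, at B3LYP-D3(BJ)/def2-SVP. C2 carries the changed group, and the bonds to look at are C3-C2 and then O9-C6. C3-C2 and O9-C6 are about equally far along at the transition state of the trifluoromethyl member, and O9-C6 and C3-C2 are about equally far along at the transition state of the 3-pyridyl member. Along the path as a whole, the transition state is early in both members. The two members are about the same in the mean share of their change in bond order that the two forming bonds have made, the share of its change in bond order that C3-C2 has made, the share of its change in bond order that O9-C6 has made and the synchronicity, all at the transition state.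

At the end of the path stand the two ring products. The reaction energy in electronic energy between the separate, relaxed molecules of the two sides at ωB97M-V/def2-TZVP//B3LYP-D3(BJ)/def2-SVP in the gas phase for the 3-pyridyl member, -82.0 kcal/mol, is higher than that for the trifluoromethyl member, -89.6 kcal/mol.

Taken at the level of the geometries themselves, the barrier in electronic energy above the separated molecules at B3LYP-D3(BJ)/def2-SVP in the gas phase for the trifluoromethyl member, 4.7 kcal/mol, is lower than that for the 3-pyridyl member, 9.9 kcal/mol.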